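`Fc1ccc([N:2]=[N+:5]=[N-:7])cc1.C[CH:6]=[CH2:3]>>C[C@H:6]1[N:2](c2ccc(F)cc2)[N:5]=[N:7][CH2:3]1`

`Fc1ccc([N:2]=[N+:5]=[N-:7])cc1.O=C[CH:6]=[CH2:3]>>O=C[C@H:6]1[N:2](c2ccc(F)cc2)[N:5]=[N:7][CH2:3]1`

As drawn, from left to right, either reaction is a 1,3-dipolar cycloaddition of an azide to an alkene.

The methyl member and the formyl member start from the same azide, a benzene ring with fluorine para to a chain of three nitrogens. N2 is the nitrogen on the ring, N5 the middle one and N7 the terminal one. As drawn, N5 carries the plus charge and N7 the minus charge. The other partner is a terminal alkene in both: C6 is its substituted carbon and C3 its methylene end. In the methyl member that alkene is propene; in the formyl member it is acrolein, an aldehyde with its carbonyl carbon bonded straight to C6. Two new bonds form, N2-C6 and N7-C3. C6-C3 drops to a single bond, and N2-N5 drops to a single bond. No atom leaves either partner. The one group that differs is the group on C6: methyl in one member, formyl in the other. C6 is itself an atom that takes a new bond, so the changed group stands directly on a reacting atom. Each product is a five-membered ring of N2, N5, N7, C3 and C6, a triazoline, with the fluorophenyl group on N2 and the methyl or formyl group on C6.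

The two barriers have the same kind of zero: the separated molecules; a gap is called only where it is larger than 1.0 kcal/mol; electronic energy and the gas phase apply to every barrier here; the geometries come from B3LYP-D3(BJ)/def2-SVP for both levels.

The barriers at B3LYP-D3(BJ)/def2-SVP are 12.7 kcal/mol for the methyl member and 11.1 kcal/mol for the formyl member: the two lie 1.6 kcal/mol apart, and the formyl member has the lower barrier.

The methyl member comes to a barrier of 16.2 kcal/mol at B3LYP-D3(BJ)/def2-TZVP, the formyl member to one of 15.4 kcal/mol: the two lie 0.8 kcal/mol apart, too close to call.

The methyl member's barrier moves by +3.5 kcal/mol from B3LYP-D3(BJ)/def2-SVP to B3LYP-D3(BJ)/def2-TZVP, the formyl member's by +4.3 kcal/mol; taken as the formyl member's barrier less the methyl member's, the gap is -1.6 kcal/mol at B3LYP-D3(BJ)/def2-SVP and -0.8 kcal/mol at B3LYP-D3(BJ)/def2-TZVP, a move of 0.8 kcal/mol.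

For the 648 pairs counted in this class, which 640 reactions make up, the sizes of the moves have these medians: 4.1 kcal/mol for a barrier, 0.5 kcal/mol for a gap; for eight of ten gaps the move is 1.0 kcal/mol or less; the order that is called at B3LYP-D3(BJ)/def2-SVP, in 382 pairs, stands at B3LYP-D3(BJ)/def2-TZVP in 316, is turned round in none and is too close to call in 66; the count takes in this pair too.

Turning to a further pair of the class, the gap at B3LYP-D3(BJ)/def2-SVP stands for the gap at B3LYP-D3(BJ)/def2-TZVP, give or take 1.0 kcal/mol in eight cases of ten; a barrier by itself moves by 4.1 kcal/mol in the median, at least twice as far as a gap (0.5 kcal/mol); the 1.0 kcal/mol comes from the spread of the gaps' moves and says nothing of the error of either level.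

With 0.8 kcal/mol, the move of this pair's gap lies within the allowance of 1.0 kcal/mol; the pair's order, called at B3LYP-D3(BJ)/def2-SVP, comes too close to call at B3LYP-D3(BJ)/def2-TZVP.

How often such an estimate holds was counted on some computed cases of the class; for further cases it may hold less often.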